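Reading the drawing: `CC(=O)N(C)[C:3](=[CH2:8])[CH2:6][S@@:5](C)=[O:9]>>CC(=O)N(C)[C:3]([CH2:8][O:9][S:5]C)=[CH2:6]`. On the left, C3 carries a nitrogen that bears a methyl and an acetyl group. C3 is double-bonded to the methylene end C8 and single-bonded to C6, a methylene linked to S5. S5 holds a methyl group and the doubly bonded O9. On the right, O9 stands between C8 and S5, and the double bond runs from C3 to C6.

The step drawn here, read from left to right, is a [2,3]-sigmatropic rearrangement of an allylic sulfoxide or selenoxide (the Mislow-Evans type).

C8-O9 forms and C6-S5 breaks. C3-C6 rises to a double bond, C8-C3 drops to a single bond, and S5-O9 drops to a single bond. The reacting atoms S5, O9, C8, C3 and C6 make a ring of five atoms at the transition state.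

The forecaster reasoned that donation from the nitrogen lone pair would raise the electron density at C8 and, probably mistakenly, that this would ease the new bond to O9, which is itself the electron-rich, nucleophilic partner. It also expected the nitrogen to stabilise positive character developing at C3, again probably mistakenly, since an allyl unit carries such charge at its ends rather than on its middle carbon. The forecaster thought that the amide carbonyl would temper this donation. The forecaster concluded that the barrier should come out somewhat lowered by the nitrogen. For the overall energy, the forecaster reasoned that the strong polar sulfoxide bond would be traded for a weaker sulfur-oxygen single bond and a carbon-oxygen single bond. The forecaster concluded that the sulfoxide side should be favoured and that the rearrangement would run uphill.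

Now the height of the climb. Unless something else is named, an energy here is an electronic energy at ωB97M-V/def2-TZVP on geometries from B3LYP-D3(BJ)/def2-SVP in the gas phase, and a barrier is counted from the reactant at its lowest located minimum. For this step the calculation has a barrier of 26.9 kcal/mol in electronic energy above the reactant at its lowest located minimum at ωB97M-V/def2-TZVP//B3LYP-D3(BJ)/def2-SVP in the gas phase. On that height, the blind forecast of 21.0 kcal/mol for the barrier in electronic energy above the reactant at its lowest located minimum at ωB97M-V/def2-TZVP//B3LYP-D3(BJ)/def2-SVP in the gas phase was 5.9 kcal/mol too low.

One molecule reacts here, so there are no partners to separate. The count can still begin at another structure. The path's own end offers a barrier of 26.2 kcal/mol in electronic energy above the minimum at the reactant end of the path at ωB97M-V/def2-TZVP//B3LYP-D3(BJ)/def2-SVP in the gas phase.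

Next question: what happens when the structures stay fixed and only the energy method changes? The barrier in electronic energy above the reactant at its lowest located minimum in the gas phase, always with the saddle point and the minima on both sides as optimised at B3LYP-D3(BJ)/def2-SVP, comes to 14.9 kcal/mol at B3LYP-D3(BJ)/def2-SVP, 15.7 kcal/mol at B3LYP-D3(BJ)/6-31G(d), 25.9 kcal/mol at M06-2X/def2-TZVP, 20.1 kcal/mol at ωB97X-D/def2-SVP and 26.9 kcal/mol at ωB97M-V/def2-TZVP. Taking the other levels one at a time, set against B3LYP-D3(BJ)/def2-SVP, B3LYP-D3(BJ)/6-31G(d)//B3LYP-D3(BJ)/def2-SVP moves the barrier, counted from the reactant at its lowest located minimum, by 0.8 kcal/mol, which counts as about the same, both in electronic energy in the gas phase. Next, set against B3LYP-D3(BJ)/def2-SVP, M06-2X/def2-TZVP//B3LYP-D3(BJ)/def2-SVP raises the barrier, counted from the reactant at its lowest located minimum, by 11.0 kcal/mol, both in electronic energy in the gas phase. Then set against B3LYP-D3(BJ)/def2-SVP, ωB97X-D/def2-SVP//B3LYP-D3(BJ)/def2-SVP raises the barrier, counted from the reactant at its lowest located minimum, by 5.2 kcal/mol, both in electronic energy in the gas phase.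

Last, where the step leads. The path ends with a reaction energy of 1.4 kcal/mol in electronic energy between the minima at the two ends of the path at ωB97M-V/def2-TZVP//B3LYP-D3(BJ)/def2-SVP in the gas phase. The same path has a reaction energy of -8.5 kcal/mol in electronic energy between the minima at the two ends of the path at B3LYP-D3(BJ)/def2-SVP in the gas phase. The two sides show a reaction energy of 1.0 kcal/mol in electronic energy between the separate, relaxed molecules of the two sides at ωB97M-V/def2-TZVP//B3LYP-D3(BJ)/def2-SVP in the gas phase. The blind forecast of 10.0 kcal/mol for the reaction energy in electronic energy between the separate, relaxed molecules of the two sides at ωB97M-V/def2-TZVP//B3LYP-D3(BJ)/def2-SVP in the gas phase was 9.0 kcal/mol too high.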